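One group changes, and only one. The methoxycarbonyloxy member starts from `C#CCOC(=O)OC`, the 3-furyl member from `C#CCc1ccoc1`. Both members share the other partner, `CN(C)C(=O)C=[N+]=[N-]`. I write out the reaction for the methoxycarbonyloxy member: `CN(C)C(=O)[CH:4]=[N+:8]=[N-:9].COC(=O)OC[C:1]#[CH:7]>>COC(=O)OC[C:1]1=[CH:7][C@@H:4](C(=O)N(C)C)[N:8]=[N:9]1`.

Now I read the atoms. C4 carries the dimethylamide group. N9 is the terminal nitrogen. C7 is the terminal alkyne carbon, and C1 is the inner one. Two bonds form: C4-C7 and N9-C1. The atoms C1, C7, C4, N8 and N9 close into a ring of five.

Where is the change? C1 is bonded to a methylene carbon, and the varied group is bonded to that methylene carbon. So the group stands on no reacting atom, with one carbon between it and C1.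

That gives me my questions. What happens to the barrier? How far has each new bond come in each member? Does the charge on C1 differ between them? And where does each step end?

I take the barrier now, and I fix my terms for it: unless something else is named, barriers are counted from the separated molecules and given in electronic energy, in the gas phase, at ωB97M-V/def2-TZVP//B3LYP-D3(BJ)/def2-SVP. From the methoxycarbonyloxy member to the 3-furyl member the barrier in electronic energy above the separated molecules at ωB97M-V/def2-TZVP//B3LYP-D3(BJ)/def2-SVP in the gas phase goes up by 2.3 kcal/mol, from 17.1 kcal/mol to 19.4 kcal/mol.

Next, the transition states. Where does each stand on its path? In the calculation, the transition state is early in both members.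

Now the bonds, and I fix those terms too: by bond order is meant the Wiberg bond order in the IAO basis, by charge the IAO charge, at B3LYP-D3(BJ)/def2-SVP. I ask about N9-C1 straight away, with its carbon next to the methylene. Then I ask about C4-C7, at the terminal carbon. I set the charges on the reacting atoms beside those two bonds. The two members are about the same in the share of its change in bond order that C4-C7 has made, the share of its change in bond order that N9-C1 has made, the charge on C4, the charge on N9 and the charge on C7, all at the transition state.

That list leaves out C1, the reacting atom next to the methylene carbon. The charge on C1 at the transition state of the methoxycarbonyloxy member, -0.08 e, is more negative than that at the transition state of the 3-furyl member, -0.05 e.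

I move on to the end of the step. Both products hold the five-membered ring, with a double bond between C1 and C7. The reaction energy in electronic energy between the separate, relaxed molecules of the two sides at ωB97M-V/def2-TZVP//B3LYP-D3(BJ)/def2-SVP in the gas phase for the methoxycarbonyloxy member, -52.9 kcal/mol, is lower than that for the 3-furyl member, -51.7 kcal/mol.

I go back to the barriers once more, now at the level of the geometries. The barrier in electronic energy above the separated molecules at B3LYP-D3(BJ)/def2-SVP in the gas phase for the 3-furyl member, 13.9 kcal/mol, is higher than that for the methoxycarbonyloxy member, 11.9 kcal/mol.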